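The question is this: when one group on the aldehyde is varied over eight members, how high is the barrier, and which other quantity changes from member to member along with it?

The ring in which the bonds change holds six atoms, here in the pentafluorophenyl member: `F/[CH:6]=[CH:7]/[CH:1]=[CH2:2].Fc1c(F)c(F)c(C[CH:3]=[O:9])c(F)c1F>>Fc1c(F)c(F)c(C[C@@H:3]2[C@H:6](F)[CH:7]=[CH:1][CH2:2][O:9]2)c(F)c1F`. Four of those atoms, C6, C7, C1 and C2, belong to the diene `[CH2:2]=[CH:1]/[CH:7]=[CH:6]/F`, which carries its fluorine on C6 and ends in a methylene carbon at C2. The other two, C3 and O9, are the carbonyl group of the aldehyde `[O:9]=[CH:3]Cc1c(F)c(F)c(F)c(F)c1F`. Two new bonds form, C6-C3 and C2-O9, and the ring closes through them. C3-O9 drops to a single bond, C6-C7 and C1-C2 each drop to a single bond, and C7-C1 rises to a double bond. The product `Fc1c(F)c(F)c(C[C@H:3]2[O:9][CH2:2][CH:1]=[CH:7][C@H:6]2F)c(F)c1F` has a six-membered ring with one oxygen, fluorine on C6 and the double bond between C7 and C1.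

The diene and the six ring atoms recur in every member. What differs is one group, and it sits on the methylene carbon bonded to C3, outside the ring. As drawn, the members fall into four groups. Three carry a halogenated phenyl ring: pentafluorophenyl, 3,5-difluorophenyl and 4-bromophenyl. Two carry a pyridine ring, joined at different positions: 3-pyridyl and 4-pyridyl. The 3-furyl member has a five-membered ring with one oxygen. The fluoro and dimethylcarbamoyl members have no ring in that place: fluoro puts a single atom on the methylene carbon, dimethylcarbamoyl a carbonyl carbon that bears nitrogen.

How high is the barrier in these groups? Unless something else is named, barriers are counted from the separated molecules and given in electronic energy, in the gas phase, at ωB97M-V/def2-TZVP//B3LYP-D3(BJ)/def2-SVP. In the calculation, across the phenyl and pyridine groups, the barrier in electronic energy above the separated molecules at ωB97M-V/def2-TZVP//B3LYP-D3(BJ)/def2-SVP in the gas phase for the pentafluorophenyl member, 24.9 kcal/mol, and that for the 3-pyridyl member, 23.9 kcal/mol, are about the same. The five-membered ring comes next, beside the other pyridine: the barrier in electronic energy above the separated molecules at ωB97M-V/def2-TZVP//B3LYP-D3(BJ)/def2-SVP in the gas phase for the 3-furyl member, 25.2 kcal/mol, is higher than that for the 4-pyridyl member, 23.9 kcal/mol. Between the two remaining phenyl rings, the barrier in electronic energy above the separated molecules at ωB97M-V/def2-TZVP//B3LYP-D3(BJ)/def2-SVP in the gas phase for the 3,5-difluorophenyl member, 23.8 kcal/mol, and that for the 4-bromophenyl member, 23.9 kcal/mol, are about the same. Between the two open-chain groups, the barrier in electronic energy above the separated molecules at ωB97M-V/def2-TZVP//B3LYP-D3(BJ)/def2-SVP in the gas phase for the fluoro member, 24.8 kcal/mol, and that for the dimethylcarbamoyl member, 23.8 kcal/mol, are about the same. The eight computed barriers show a range of 1.4 kcal/mol between the lowest and the highest value of the barrier in electronic energy above the separated molecules at ωB97M-V/def2-TZVP//B3LYP-D3(BJ)/def2-SVP in the gas phase in the series.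

Does the reaction energy change along with the barrier? In rising order of the reaction energy in electronic energy between the separate, relaxed molecules of the two sides at ωB97M-V/def2-TZVP//B3LYP-D3(BJ)/def2-SVP in the gas phase: the dimethylcarbamoyl member, -30.2 kcal/mol, and the 4-pyridyl member, -30.0 kcal/mol, and the fluoro member, -29.9 kcal/mol, about the same; the pentafluorophenyl member, -27.9 kcal/mol, and the 3,5-difluorophenyl member, -27.5 kcal/mol, and the 3-furyl member, -27.4 kcal/mol, and the 4-bromophenyl member, -27.1 kcal/mol, and the 3-pyridyl member, -26.9 kcal/mol, about the same. Across the series the barrier in electronic energy above the separated molecules at ωB97M-V/def2-TZVP//B3LYP-D3(BJ)/def2-SVP in the gas phase shows no usable straight-line relation with the reaction energy in electronic energy between the separate, relaxed molecules of the two sides at ωB97M-V/def2-TZVP//B3LYP-D3(BJ)/def2-SVP in the gas phase.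

The next quantities concern bonds and charges at the transition state: by bond order is meant the Wiberg bond order in the IAO basis, by charge the IAO charge, at B3LYP-D3(BJ)/def2-SVP. Where on the path does that point stand? The transition state is central in all eight members. What length does C2-O9 reach there? In rising order of the length of C2-O9 at the transition state: the pentafluorophenyl member, 2.02 Å, and the fluoro member, 2.03 Å, and the 3,5-difluorophenyl member, 2.04 Å, and the 3-furyl member, 2.04 Å, and the 3-pyridyl member, 2.04 Å, and the 4-bromophenyl member, 2.04 Å, and the 4-pyridyl member, 2.04 Å, about the same; the dimethylcarbamoyl member, 2.09 Å.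

Take the dimethylcarbamoyl member on its own. There, C6-C3 has covered 50% of the way to its product bond order at the transition state of the dimethylcarbamoyl member, and C2-O9 has covered 34% of the way to its product bond order. At the transition state of the dimethylcarbamoyl member, C2-O9 is less advanced than C6-C3. Which charge does O9 carry? The calculation places a charge of -0.47 e on O9 at the transition state of the dimethylcarbamoyl member, beside a charge of -0.43 e on O9 at the transition state of the pentafluorophenyl member and a charge of -0.44 e on O9 at the transition state of the fluoro member.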